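`[CH:8]#[N+:2][CH2-:5].CS[C:3](C)=[CH2:4]`

Two new bonds have to be made, C8-C4 and C5-C3, while C4-C3 drops to a single bond; no bond breaks in the drawn structures. With its atom labels, the whole change is written `[CH:8]#[N+:2][CH2-:5].CS[C:3](C)=[CH2:4]>>CS[C@@:3]1(C)[CH2:5][N:2]=[CH:8][CH2:4]1`. The three-atom molecule is `[CH:8]#[N+:2][CH2-:5]`, a chain of two carbons with a nitrogen between them. One terminal carbon, C8, carries one hydrogen and is triple-bonded to N2, which bears a formal positive charge. The other terminal carbon, C5, is a methylene carbon with a formal negative charge, singly bonded to N2. Hydrogens are the sole substituents on this chain. The second molecule is `CS[C:3](C)=[CH2:4]`, a propene with a methylthio group on its central carbon. That central carbon is C3, which carries the methyl group as well and has no hydrogen. The other end of its double bond, C4, is an unsubstituted methylene end. Both groups therefore stand on one and the same carbon of the double bond. In the new connections, C4 meets the hydrogen-bearing end of the chain, and C3 meets its methylene end. The product is `CS[C@@:3]1(C)[CH2:5][N:2]=[CH:8][CH2:4]1`. It contains a five-membered ring of four carbons and one nitrogen, and it carries no formal charges. Going round the ring from C3, the atoms run through C5, N2, C8 and C4, and back to C3. C3 is now a quaternary ring carbon that still holds the methyl group and the methylthio group, and it is drawn with one defined configuration. C5 and C4, the two ring neighbours of C3, are both methylene carbons. C5 is attached to N2, and C4 is attached to C8. N2 and C8 are joined by a double bond, which makes the ring an imine, and C8 keeps its hydrogen.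

For this reaction's class there is a card, counted over 30 reactions that we computed ourselves; as drawn, each is a 1,3-dipolar cycloaddition of a nitrile ylide to an alkene, and each has a path that joins its two ends; all of them are computed here along the path that bonds the substituted carbon of the alkene to the ylide carbon of the dipole, and pair a nitrile ylide with a 1,1-disubstituted alkene or a monosubstituted alkene. A barrier counts from the separated molecules; all energies are electronic, at ωB97M-V/def2-TZVP//B3LYP-D3(BJ)/def2-SVP in the gas phase. From -1.1 kcal/mol to 11.5 kcal/mol run the middle eight tenths of the card's barriers; the median of all is 5.5 kcal/mol. As an estimate for a member left out, the median of the others has a mean absolute error of 4.8 kcal/mol; for 17% of the members it lies within two kcal/mol. The card's estimate for this reaction, made without it, comes to 5.0 kcal/mol. Calculated, the barrier is 8.2 kcal/mol. Among the card's barriers this one lies inside the span that holds eight of ten. The estimate missed by 3.2 kcal/mol, too low; that is smaller than the card's mean error of 4.8 kcal/mol. At the saddle point, C8-C4: between 2.30 Å and 2.39 Å in eight of ten of the card's reactions, 2.34 Å by the card's estimate, 2.35 Å in the calculation; C5-C3: between 2.47 Å and 2.79 Å in eight of ten of the card's reactions, 2.59 Å by the card's estimate, 2.53 Å in the calculation. The saddle point is early, judged by how far the bond changes have come.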